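The reaction is drawn as `CC/[CH:9]=[N+:7](/C)[O-:4].FC(F)(F)[CH:5]=[CH2:2]>>CC[C@H:9]1[N:7](C)[O:4][CH2:2][C@H:5]1C(F)(F)F`. The nitrone `CC/[CH:9]=[N+:7](/C)[O-:4]` carries an ethyl group on C9 and a methyl group on N7, with a formal positive charge on N7 and a formal negative charge on O4. Its partner `FC(F)(F)[CH:5]=[CH2:2]` is an alkene with a trifluoromethyl group on C5 and a methylene end at C2. Two new bonds, C9-C5 and O4-C2, close a five-membered ring. In the methyl member the alkene is `C[CH:5]=[CH2:2]`, and the nitrone stays as it was. The varied group sits directly on a reacting atom: C5 is one end of a new bond.

From the structures one would expect the trifluoromethyl group to pull electron density out of the alkene. The forecaster reasoned that this would make the alkene a better acceptor toward the nitrone. The methyl group was thought to be a weak donor that would leave the alkene close to an unactivated one. The forecaster expected a stronger orbital interaction and a more favourable charge distribution with the trifluoromethyl group. It expected the trifluoromethyl member to have the lower barrier and guessed a size for the gap.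

Here the level is ωB97M-V/def2-TZVP//B3LYP-D3(BJ)/def2-SVP in the gas phase, energies are told in electronic energy and a barrier is measured from the separated molecules, save where something else is named. The blind forecast that the trifluoromethyl member would have the lower barrier holds: the barrier in electronic energy above the separated molecules at ωB97M-V/def2-TZVP//B3LYP-D3(BJ)/def2-SVP in the gas phase for the trifluoromethyl member, 12.3 kcal/mol, is lower than that for the methyl member, 18.0 kcal/mol. In the calculation, the barrier in electronic energy above the separated molecules at ωB97M-V/def2-TZVP//B3LYP-D3(BJ)/def2-SVP in the gas phase of the trifluoromethyl member lies 5.7 kcal/mol below that of the methyl member. As for the size of that gap, the blind forecast of 2.5 kcal/mol for the gap by which the trifluoromethyl member would lie below the other, both barriers taken in electronic energy above the separated molecules at ωB97M-V/def2-TZVP//B3LYP-D3(BJ)/def2-SVP in the gas phase, came out 3.2 kcal/mol too small. For comparison, the barrier in electronic energy above the separated molecules at B3LYP-D3(BJ)/def2-SVP in the gas phase for the trifluoromethyl member, 6.6 kcal/mol, is lower than that for the methyl member, 12.7 kcal/mol.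

Each member reacts here through an exo transition state, with the reacting atoms in a ring of five. By bond order is meant the Wiberg bond order in the IAO basis, by charge the IAO charge, at B3LYP-D3(BJ)/def2-SVP. The bond to ask about is the one at the varied carbon, C9-C5. The optimised structures have C9-C5 at the transition state of the methyl member, 2.18 Å, is shorter than that bond at the transition state of the trifluoromethyl member, 2.25 Å. The other new bond is O4-C2. Here O4-C2 at the transition state of the methyl member, 2.12 Å, is longer than that bond at the transition state of the trifluoromethyl member, 2.03 Å. On the progress of the two bonds, at the transition state of the methyl member, C9-C5 and O4-C2 are about equally far along. At the transition state of the trifluoromethyl member, O4-C2 and C9-C5 are about equally far along. The transition state is early in both members.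

Now the charges on the alkene carbons. At the carbon bearing the varied group, the charge on C5 at the transition state of the trifluoromethyl member, -0.27 e, is more negative than that at the transition state of the methyl member, -0.17 e. At the methylene end, the charge on C2 at the transition state of the methyl member, -0.23 e, is more negative than that at the transition state of the trifluoromethyl member, -0.20 e. On the nitrone side, the charge on O4 at the transition state of the methyl member, -0.43 e, and that at the transition state of the trifluoromethyl member, -0.42 e, are about the same. At the product end of the step, the reaction energy in electronic energy between the separate, relaxed molecules of the two sides at ωB97M-V/def2-TZVP//B3LYP-D3(BJ)/def2-SVP in the gas phase for the methyl member, -29.8 kcal/mol, is higher than that for the trifluoromethyl member, -32.5 kcal/mol.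

Does the C9-C5 distance at the transition state go along with the barrier here?

In this pair the lower barrier in electronic energy above the separated molecules at ωB97M-V/def2-TZVP//B3LYP-D3(BJ)/def2-SVP in the gas phase goes with the longer C9-C5 distance at the transition state.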